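`C[C:7](C)=[N+:6]=[N-:4].C/[CH:1]=[CH:9]/C=O>>C[C:7]1(C)[N:6]=[N:4][C@H:9](C=O)[C@H:1]1C`

`C[C:7](C)=[N+:6]=[N-:4].C/[CH:1]=[CH:9]/C>>C[C:7]1(C)[N:6]=[N:4][C@H:9](C)[C@H:1]1C`

Each of the two reactions drawn here, read from left to right, is a 1,3-dipolar cycloaddition of a diazo compound to an alkene.

Common to both reactions is the diazo compound `C[C:7](C)=[N+:6]=[N-:4]`. Its carbon C7 bears two methyl groups and is double-bonded to N6; N6 carries the formal positive charge and is double-bonded in turn to the terminal N4, which carries the formal negative charge. Common as well is the core of the alkene: C1 and C9 are joined by a double bond, C1 bears a methyl group, and the substituents on C1 and C9 stand trans across that bond. In the same step, in both the formyl member and the methyl member, C7-C1 forms and N4-C9 forms; C7-N6 drops to a single bond, C1-C9 drops to a single bond, and no bond breaks outright. The one group that is changed stands on C9: a formyl group in the formyl member, whose alkene is `C/[CH:1]=[CH:9]/C=O`, and a methyl group in the methyl member, whose alkene is `C/[CH:1]=[CH:9]/C`. This group is attached directly to an atom that takes a new bond, and it lies outside the new ring. Each product, `C[C@@H:1]1[C@@H:9](C=O)[N:4]=[N:6][C:7]1(C)C` for the formyl member and `C[C@@H:1]1[C@@H:9](C)[N:4]=[N:6][C:7]1(C)C` for the methyl member, is a five-membered ring of C7, N6, N4, C9 and C1, with a double bond between N6 and N4 as drawn and both methyl groups still on C7.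

All barriers here come from one level, B3LYP-D3(BJ)/def2-SVP, in the gas phase; both kinds of energy are computed on one set of geometries, optimised at B3LYP-D3(BJ)/def2-SVP, with the harmonic frequencies from there; gaps of 1.0 kcal/mol or less are left uncalled; the zero of both barriers is the separated molecules; the free energies are for 298.15 K, each molecule taken as an ideal gas at 1 atm; two freely moving molecules have become one body at the saddle point, which trades translation and rotation for vibration, and the free energy counts this trade where the electronic energy does not.

In electronic energy, the formyl member has a barrier of 3.3 kcal/mol and the methyl member one of 12.2 kcal/mol, a gap of 8.9 kcal/mol with the formyl member as the lower.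

The formyl member comes to a barrier of 18.7 kcal/mol in free energy, the methyl member to one of 26.3 kcal/mol: the two lie 7.6 kcal/mol apart, and the formyl member has the lower barrier.

The change from electronic energy to free energy moves the formyl member's barrier by +15.4 kcal/mol and the methyl member's by +14.1 kcal/mol: the gap (the methyl member's barrier less the formyl member's) goes from +8.9 kcal/mol to +7.6 kcal/mol and so moves by 1.3 kcal/mol.

For the 124 pairs counted in this class, which 143 reactions make up, by size, the median move is 13.7 kcal/mol for a barrier and 0.5 kcal/mol for a gap, and eight gaps of ten move by 1.0 kcal/mol or less; the order that is called in electronic energy, in 103 pairs, stands in free energy in 100, is turned round in none and is too close to call in 3; this pair is one of those counted.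

Should a further pair of this class come up, take the gap in electronic energy as the estimate of the gap in free energy, usually to within 1.0 kcal/mol; the barriers themselves move at least twice as far: 13.7 kcal/mol in the median against 0.5 kcal/mol; these numbers are on the change of the kind of energy alone, not on how true the harmonic treatment is.

Here the gap moves by 1.3 kcal/mol, which is beyond the allowance of 1.0 kcal/mol; the pair's order holds: the formyl member has the lower barrier in electronic energy and in free energy.

How often such an estimate holds was counted on some computed cases of the class; for further cases it may hold less often.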